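Look first at the bond that forms and the bond that breaks, in this step of a palladium complex that carries an ester-bearing alkyl chain: `[Pd:5]([C@H:1](C(OC)=O)[CH2:3]c1c(/C=C/C(=O)c2sccc2C)cc2cccc(C)c2n1)([Cl:6])<-[P:4](C(C)(C)C)(C(C)(C)C)C(C)(C)C>>[PdH:5]<-1(<-[P:4](C(C)(C)C)(C(C)(C)C)C(C)(C)C)([Cl:6])<-[CH:3](c2c(/C=C/C(=O)c3c(ccs3)C)cc3c(c(C)ccc3)n2)=[CH:1]1C(=O)OC`

In the drawing Pd5-H3 forms while C3-H3 breaks; C3 joins Pd5 as part of the bound alkene. In kind, the step is a beta-hydride elimination at palladium. Arrows mark ligand atoms that lend electrons to the metal, and neighbouring carbons with arrows are held side-on as one unit. Both energies and geometries were computed with a neural network potential named OrbMol v2.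

Now read what sits on the metal. At the start Pd5 bears tri-tert-butylphosphine and chloride, and the third contact in the drawing is the alkyl carbon C1. That carbon bears a methyl ester and is bonded to C3. C3 bears a quinoline ring, attached beside the ring nitrogen. The quinoline has a methyl group on its benzene ring. On the carbon next to the one joined to C3, it carries an alkene chain that leads to a ketone and then to a methylthiophene. The atoms that move are few: H3 travels from C3 to Pd5, and the ester and the quinoline ride along on C1 and C3.

The drawing leaves some matters open. Where is H3 before the step begins? The drawing leaves it out, but at the start H3 and C3 are already held by Pd5, an agostic contact. What stands opposite what on the metal? On Pd5, C1 lies opposite P4 at the start and the former H3 opposite Cl6 at the end; rearranged forms were not examined. How do the ester and the quinoline stand on the new alkene? At the end the two groups on the bound alkene stand on opposite sides of the double bond.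

How far has the hydrogen travelled at the saddle point? C3-H3 goes from 1.23 Å in the reactant form to 1.65 Å in the transition structure. At the saddle point Pd5-H3 is 1.54 Å, in the product form 1.51 Å. What does the carbon framework do meanwhile? Pd5-C3 is 2.26 Å in the reactant form and 2.23 Å at the saddle point. At the transition state Pd5-C1 measures 2.15 Å; it is 2.05 Å in the reactant form and 2.30 Å in the product form. C1-C3 is 1.47 Å in the reactant form, 1.40 Å at the saddle and 1.36 Å in the product form. And the two ligands that stay on the metal? Pd5-P4 runs from 2.38 Å in the reactant form to 2.33 Å in the transition state and to 2.30 Å in the product form. At the saddle point Pd5-Cl6 comes to 2.38 Å; it is 2.33 Å in the reactant form and 2.42 Å in the product form.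

Turn now to the energy side of the note. OrbMol v2 was fitted to ωB97M-V/def2-TZVPD, and a small network trained at that level on similar steps corrected the electronic energies. The values below come from that corrected treatment. Counting starts at the starting minimum, with gas-phase electronic energy, unless noted. The step has a barrier that comes to 2.5 kcal/mol in electronic energy. A single initial conformer stands behind the barrier. The free energy picture gives a free energy barrier of 1.2 kcal/mol at 298 K and one atmosphere (low modes after Grimme). The correction enters the electronic energy only, and the thermal terms are the potential's own. The step ends 3.2 kcal/mol below its start in electronic energy. The free energy of the step at 298 K comes to -3.1 kcal/mol.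

How do these values sit against the method's own limits? Electronic energies contain no zero-point energy, and a hydrogen moves in this step. In one direction, forward or back, the barrier lies near the method's error. Just this step of the cycle was calculated.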